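`CCO[C@H:6]1[CH2:7][CH:3]=[N:8]1`

Both molecules are four-membered rings of three carbon atoms and one nitrogen atom: C6, C7, C3 and N8, with a double bond between C3 and N8 and a methylene group at C7. The ethoxy member is `CCO[C@H:6]1[CH2:7][CH:3]=[N:8]1` and the 4-fluorophenyl member is `Fc1ccc([C@@H:6]2[CH2:7][CH:3]=[N:8]2)cc1`. They differ in one group, and that group stands on C6, an atom that loses a ring bond in the reaction. In the ethoxy member an oxygen atom is attached directly to C6; in the 4-fluorophenyl member a ring carbon is attached there, and the fluorine stands at the para position of that ring. C7-C6 breaks and the four-membered ring opens, giving `[CH2:7]=[CH:3]/[N:8]=[CH:6]/OCC` from the ethoxy member and `[CH2:7]=[CH:3]/[N:8]=[CH:6]/c1ccc(F)cc1` from the 4-fluorophenyl member. In the drawn products, N8-C6 rises to a double bond, C7-C3 rises to a double bond, and C3-N8 drops to a single bond.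

The forecaster pictured the step as the nitrogen analogue of a cyclobutene ring opening. It reasoned that C6 would take on partial positive character as its bond to C7 stretched. The group on C6 would then have to stabilize that carbon. The forecaster argued that the oxygen lone pair of the ethoxy group would feed into the antibonding orbital of the breaking bond from the reactant onward. That lone pair should also overlap with the developing p orbital on C6 and with the forming imine. The forecaster thought that the 4-fluorophenyl group would also stabilize C6 by conjugation. That pi overlap would be only partly developed at the transition state, and the para fluorine should do little. The forecaster concluded that the ethoxy member would have the clearly lower barrier, and that the gap could be given as a figure.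

Unless something else is named, an energy here is an electronic energy at ωB97M-V/def2-TZVP on geometries from B3LYP-D3(BJ)/def2-SVP in the gas phase, and a barrier is counted from the reactant at its lowest located minimum. The blind forecast that the ethoxy member would have the lower barrier holds: the barrier in electronic energy above the reactant at its lowest located minimum at ωB97M-V/def2-TZVP//B3LYP-D3(BJ)/def2-SVP in the gas phase for the 4-fluorophenyl member, 29.4 kcal/mol, is higher than that for the ethoxy member, 24.4 kcal/mol. On the size of the gap, the blind forecast of 4.0 kcal/mol for the gap by which the ethoxy member would lie below the other, both barriers taken in electronic energy above the reactant at its lowest located minimum at ωB97M-V/def2-TZVP//B3LYP-D3(BJ)/def2-SVP in the gas phase, came out 1.0 kcal/mol too small, which counts as a hit. In the calculation, the barrier in electronic energy above the reactant at its lowest located minimum at ωB97M-V/def2-TZVP//B3LYP-D3(BJ)/def2-SVP in the gas phase of the ethoxy member lies 5.0 kcal/mol below that of the 4-fluorophenyl member. For comparison, the barrier in electronic energy above the reactant at its lowest located minimum at B3LYP-D3(BJ)/def2-SVP in the gas phase for the ethoxy member, 20.8 kcal/mol, is lower than that for the 4-fluorophenyl member, 25.5 kcal/mol.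

Each transition state is now taken up, beginning at the atom that carries the group. By bond order is meant the Wiberg bond order in the IAO basis, by charge the IAO charge, at B3LYP-D3(BJ)/def2-SVP. The bond to ask about is C7-C6. The share of its change in bond order that C7-C6 has made at the transition state of the 4-fluorophenyl member, 44%, and that at the transition state of the ethoxy member, 45%, are about the same. Along the reaction path, the transition state is central in both members. Where the step ends comes next. The reaction energy in electronic energy between the separate, relaxed molecules of the two sides at ωB97M-V/def2-TZVP//B3LYP-D3(BJ)/def2-SVP in the gas phase for the ethoxy member, -15.1 kcal/mol, is lower than that for the 4-fluorophenyl member, -9.6 kcal/mol.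

The charges at the two ends of the breaking bond remain. C6 is the end that carries the group. The charge on C6 at the transition state of the 4-fluorophenyl member, 0.03 e, is more negative than that at the transition state of the ethoxy member, 0.22 e. The other end is C7. The charge on C7 at the transition state of the 4-fluorophenyl member, -0.35 e, is more positive than that at the transition state of the ethoxy member, -0.40 e. How does the charge on C7 at the transition state go with the barrier in this pair? In this pair the lower barrier in electronic energy above the reactant at its lowest located minimum at ωB97M-V/def2-TZVP//B3LYP-D3(BJ)/def2-SVP in the gas phase goes with the more negative charge on C7 at the transition state.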